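`CC[N+:7](=[CH2:5])[O-:2].Fc1ccccc1[C:3]#[CH:8]>>CC[N:7]1[CH2:5][C:3](c2ccccc2F)=[CH:8][O:2]1`

`CC[N+:7](=[CH2:5])[O-:2].FC(F)[C:3]#[CH:8]>>CC[N:7]1[CH2:5][C:3](C(F)F)=[CH:8][O:2]1`

The pair shown is made of two reactions of a single class: each time, from left to right as drawn, a 1,3-dipolar cycloaddition of a nitrone to an alkyne.

The two drawings differ at one place: C3 of the alkyne bears a 2-fluorophenyl ring in the 2-fluorophenyl member and a difluoromethyl group in the difluoromethyl member. On the left-hand side of each stand two molecules. One is the nitrone, with an ethyl group on N7, the methylene carbon C5 double-bonded to N7, a positive charge on N7 and a negative charge on O2. The other is a terminal alkyne, its triple bond running from C3 to the hydrogen-bearing C8. On the right-hand side of each stands one molecule, an uncharged five-membered ring of N7, C5, C3, C8 and O2. It has two bonds that the left-hand side lacks: C5-C3 and O2-C8. C5-N7 drops to a single bond, and C3-C8 is drawn double where it was triple. The changed group sits on C3 on both sides, and C3 is an atom whose bonds change: on the left it is an alkyne carbon, on the right a ring carbon joined to C5 and double-bonded to C8. In the 2-fluorophenyl member the fluorine stands on the aryl carbon next to the one bound to C3; in the difluoromethyl member both fluorines stand on the carbon bound to C3.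

Two reaction energies within 1.0 kcal/mol of each other are too close to call; otherwise the more negative one is named as the lower; reactants and products keep their gas-phase structures, and the solvent model is applied to these in a single-point calculation; for both members the reaction energy is taken between the separate, relaxed molecules of the two sides, right-hand side less left-hand side; only the medium changes; the reaction energies stay electronic and at B3LYP-D3(BJ)/def2-SVP.

Taken in the gas phase, the reaction energy is -52.7 kcal/mol in the 2-fluorophenyl member's case and -56.0 kcal/mol in the difluoromethyl member's; the difluoromethyl member's reaction energy is the lower of the two, by 3.3 kcal/mol.

In a conductor-like polarizable continuum model of toluene, -49.8 kcal/mol is computed as the reaction energy of the 2-fluorophenyl member, -53.8 kcal/mol as that of the difluoromethyl member; the difference comes to 4.0 kcal/mol, and the lower value belongs to the difluoromethyl member.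

The difference, the difluoromethyl member's reaction energy less the 2-fluorophenyl member's, is what a formal exchange would cost or give: the difluoromethyl member's reaction forwards together with the 2-fluorophenyl member's backwards.

From the gas phase to the conductor-like model of toluene, +2.9 kcal/mol is the shift of the 2-fluorophenyl member's reaction energy and +2.2 kcal/mol that of the difluoromethyl member's; with its sign, the difference is -3.3 kcal/mol before and -4.0 kcal/mol after the change, 0.7 kcal/mol apart.

The count for this class covers 482 pairs built from 461 reactions: a pair's difference changes by a median of 0.2 kcal/mol, against 2.9 kcal/mol for a reaction energy alone, both as sizes; in eight pairs out of ten the change is 0.5 kcal/mol or less; of 315 pairs with a lower member in the gas phase, that member is still the lower in the conductor-like model of toluene in 299, the other one in none, and the call is too close in 16; this pair was itself counted for the class.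

If a pair is a new one of this class, the difference in the gas phase serves as the estimate in the conductor-like model of toluene, to within 0.5 kcal/mol eight times out of ten; in 299 of the 315 ranked pairs the lower member stays the same; one reaction energy alone shifts by 2.9 kcal/mol in the median, at least double the 0.2 kcal/mol of a difference; the 0.5 kcal/mol reflects how the differences scatter, not how accurate the continuum model is.

Held against that rule, this pair's difference changes by 0.7 kcal/mol, outside the rule's 0.5 kcal/mol; the ranking is the same both times: the difluoromethyl member lies lower in the gas phase and in the conductor-like model of toluene.

How often such an estimate holds was counted on some computed cases of the class; for further cases it may hold less often.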